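`CC(C)O/[CH:8]=[CH:5]\[CH2:4][O:7][CH:2]=[CH2:3]>>CC(C)O[C@H:8]([CH2:3][CH:2]=[O:7])[CH:5]=[CH2:4]`

`N#CC/[CH:8]=[CH:5]\[CH2:4][O:7][CH:2]=[CH2:3]>>N#CC[C@@H:8]([CH2:3][CH:2]=[O:7])[CH:5]=[CH2:4]`

Read from left to right, both reactions drawn here are of one class: each is a Claisen-type [3,3]-sigmatropic rearrangement of an allyl vinyl or allyl aryl ether, sulfide or amine.

One change separates the two structures: C8 carries an isopropoxy group in the isopropoxy member and a cyanomethyl group in the cyanomethyl member. Everything else in the two reactants is the same. Each is an ether with a vinyl group on O7, made of C2 and C3, and on its other side an allyl chain running C4, C5, C8, with C5-C8 the double bond, drawn cis. In the isopropoxy member an oxygen joins the group to C8; in the cyanomethyl member a methylene carbon does, and the cyano group hangs on that methylene. In both reactions C3-C8 forms and O7-C4 breaks. C2-O7 rises to a double bond, C3-C2 drops to a single bond, C4-C5 rises to a double bond and C5-C8 drops to a single bond. The varied group sits directly on C8, a reacting atom, the one that takes the new bond. Each product is an open-chain aldehyde: C2 and O7 are the carbonyl, C3 is the methylene beside it, and C8 holds C3, a vinyl group made of C5 and C4, one hydrogen and the varied group. The isopropoxy member's product is an ether at C8; the cyanomethyl member's product keeps its cyano group.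

A gap is called only where it is larger than 1.0 kcal/mol; the barriers are given in electronic energy, in the gas phase; both levels use one set of geometries, optimised at B3LYP-D3(BJ)/def2-SVP; a barrier means, for both members, the height above the reactant at its lowest located minimum. At B3LYP-D3(BJ)/def2-SVP the calculation gives 26.7 kcal/mol for the isopropoxy member and 27.8 kcal/mol for the cyanomethyl member; the isopropoxy member's is the lower by 1.1 kcal/mol. At ωB97M-V/def2-TZVP the barrier is 32.5 kcal/mol for the isopropoxy member and 33.3 kcal/mol for the cyanomethyl member, a gap of 0.8 kcal/mol: too close to call. Between B3LYP-D3(BJ)/def2-SVP and ωB97M-V/def2-TZVP the two barriers move by +5.8 kcal/mol (the isopropoxy member) and +5.5 kcal/mol (the cyanomethyl member); the gap between the two, counted as the cyanomethyl member's barrier less the isopropoxy member's, changes from +1.1 kcal/mol to +0.8 kcal/mol, by 0.3 kcal/mol. Across 1,459 counted pairs of 1,490 reactions in this class, the sizes of the moves have these medians: 6.2 kcal/mol for a barrier, 0.5 kcal/mol for a gap; for eight of ten gaps the move is 1.1 kcal/mol or less; where the gap is called at B3LYP-D3(BJ)/def2-SVP, in 841 pairs, the order holds at ωB97M-V/def2-TZVP in 701, turns in 2 and is too close to call in 138; this pair is one of those counted. Turning to a further pair of the class, the gap at ωB97M-V/def2-TZVP is estimated as the gap at B3LYP-D3(BJ)/def2-SVP, plus or minus 1.1 kcal/mol in eight cases of ten; the barriers themselves move at least twice as far: 6.2 kcal/mol in the median against 0.5 kcal/mol; the 1.1 kcal/mol comes from the spread of the gaps' moves and says nothing of the error of either level. Here the gap moves by 0.3 kcal/mol, which is within the allowance of 1.1 kcal/mol; and the order that is called at B3LYP-D3(BJ)/def2-SVP cannot be called at ωB97M-V/def2-TZVP.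

How often such an estimate holds was counted on some computed cases of the class; for further cases it may hold less often.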